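Notes on `O=[C:7]1[CH2:3][CH2:4][N:6]1c1ccc(F)cc1`, starting from the drawing. The ring has four members. C7 carries the carbonyl oxygen and is bonded to N6 and C3. N6 bears the para-fluorophenyl group, and C3 and C4 are plain methylene carbons. C3-C7 breaks and C4-N6 breaks, which leaves `O=C=Nc1ccc(F)cc1` and `C=C`.

As drawn, from left to right, this step is a [2+2] cycloreversion of a beta-lactam to an alkene and an isocyanate.

From the structures one would expect the two ring bonds to break out of step, with one largely gone while the other is only stretched. The forecaster reasoned that the para-fluorophenyl group would delocalize the density building up on nitrogen. The forecaster thought that the carbonyl group at C7 should help as well. The forecaster reasoned that the ethylene end would offer no stabilizing group and that C3 would be left with bare alkyl character. The forecaster concluded that this end would keep the barrier up. For the reaction energy, the forecaster reasoned that opening the ring and conjugation in the aryl isocyanate would offset part of the cost of trading two sigma bonds for two pi bonds. It reasoned that the fragments should still lie above the ring in electronic energy.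

Convention for these notes: energies are given in electronic energy at ωB97M-V/def2-TZVP//B3LYP-D3(BJ)/def2-SVP in the gas phase, unless something else is named, and a barrier is counted from the reactant at its lowest located minimum.

Starting from the bare electronic energy, the calculation gives a 60.7 kcal/mol barrier in electronic energy above the reactant at its lowest located minimum at ωB97M-V/def2-TZVP//B3LYP-D3(BJ)/def2-SVP in the gas phase. On the climb, the blind forecast of 51.0 kcal/mol for the barrier in electronic energy above the reactant at its lowest located minimum at ωB97M-V/def2-TZVP//B3LYP-D3(BJ)/def2-SVP in the gas phase lies 9.7 kcal/mol under the calculated value. The other end of the step comes with a reaction energy in electronic energy between the separate, relaxed molecules of the two sides at ωB97M-V/def2-TZVP//B3LYP-D3(BJ)/def2-SVP in the gas phase that comes to 20.4 kcal/mol. The blind forecast of 13.0 kcal/mol for the reaction energy in electronic energy between the separate, relaxed molecules of the two sides at ωB97M-V/def2-TZVP//B3LYP-D3(BJ)/def2-SVP in the gas phase lies 7.4 kcal/mol under the calculated value.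

Now the kinds of energy, one at a time, for this saddle point. With zero-point energy included, the saddle point stands at a 57.2 kcal/mol barrier in electronic energy with zero-point energy above the reactant at its lowest located minimum at ωB97M-V/def2-TZVP//B3LYP-D3(BJ)/def2-SVP in the gas phase. Enthalpy comes next, with a 57.8 kcal/mol barrier in enthalpy above the reactant at its lowest located minimum at ωB97M-V/def2-TZVP//B3LYP-D3(BJ)/def2-SVP in the gas phase. Going from electronic energy to enthalpy at B3LYP-D3(BJ)/def2-SVP in the gas phase lowers the barrier, counted from the reactant at its lowest located minimum, by 2.9 kcal/mol. The harmonic free energy brings a 55.7 kcal/mol barrier in free energy (harmonic, 1 atm) above the reactant at its lowest located minimum at ωB97M-V/def2-TZVP//B3LYP-D3(BJ)/def2-SVP in the gas phase. Treating the low modes after Grimme gives a 56.4 kcal/mol barrier in free energy (low modes after Grimme, 1 atm) above the reactant at its lowest located minimum at ωB97M-V/def2-TZVP//B3LYP-D3(BJ)/def2-SVP in the gas phase.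

The standard state of a free energy for a dissolved species is the fixed solute concentration that the value refers to. On the molar standard state, the harmonic treatment gives a 55.7 kcal/mol barrier in free energy (harmonic, 1 M) above the reactant at its lowest located minimum at ωB97M-V/def2-TZVP//B3LYP-D3(BJ)/def2-SVP in the gas phase. The low-mode treatment there arrives at a 56.4 kcal/mol barrier in free energy (low modes after Grimme, 1 M) above the reactant at its lowest located minimum at ωB97M-V/def2-TZVP//B3LYP-D3(BJ)/def2-SVP in the gas phase.

Last question: where does the count start? Taking the path's own end as the zero gives a 60.7 kcal/mol barrier in electronic energy above the minimum at the reactant end of the path at ωB97M-V/def2-TZVP//B3LYP-D3(BJ)/def2-SVP in the gas phase.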